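`Clc1c(NC(C[S:4][c:8]2[n:5]([n:7]nn2)-[c:1]2[c:3](cc(c[c:6]2[CH3:9])C)[CH3:2])=O)c(ccc1)Cl`

The part that moves is the single bond N5-C1, which joins a tetrazole ring to a benzene ring. We draw the whole molecule on the board: `Clc1c(NC(C[S:4][c:8]2[n:5]([n:7]nn2)-[c:1]2[c:3](cc(c[c:6]2[CH3:9])C)[CH3:2])=O)c(ccc1)Cl`. A neural network potential named OrbMol v2 provided energies and structures. The benzene ring carries a methyl group on C3, another on C6, and a third across the ring from C1. On the tetrazole ring, S4 sits on C8 and leads through a methylene group to an amide carbonyl, and the amide nitrogen bears a benzene ring with chlorine on both carbons flanking its point of attachment. That long arm hangs from the tetrazole edge, and we tag one hydrogen on each flanking methyl group: H2 on the methyl of C3, H9 on the methyl of C6.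

No bond forms or breaks: this is the passage of two linked aromatic rings through one plane. Next to the axis, C3 bears a methyl group, C6 bears a methyl group, C8 bears a sulfur substituent and N7 is bare. In the flat form C8 lines up with C6, and N7 with C3.

The drawing leaves several questions on the board. How far from flat do the rings sit at rest, and how flat do they get at the top of the path? Does the bond N5-C1 stretch on the way through? Does the ring angle at N5 bend? How near do the sulfur and H9 come, and how near do N7 and H2 come? What does the passage cost, and do the two ends sit level?

We take the shape first. At the saddle point the twist about N5-C1 comes to 3°; it is about 85° at the start and about 85° at the end. At the transition state the dihedral angle C8-N5-C1-C3 comes to -178°. The potential aims to copy ωB97M-V in def2-TZVPD. At the start N5-C1 is 1.43 Å, at the transition state 1.47 Å, at the end 1.43 Å. At the start the angle N7-N5-C1 is 123°, at the saddle point 114°, at the end 123°.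

Now we look along each edge of the tetrazole ring. At the saddle point, where C8 meets C6, S4···H9 is down to 2.46 Å. Where N7 passes C3, the nearest approach is N7···H2 at 2.40 Å.

We turn to the energies. Gas-phase electronic energy is meant, measured from the first minimum. The climb from the start to the saddle point costs a 26.9 kcal/mol barrier. The path was traced from a single initial conformer. The end lies at 0.0 kcal/mol against the start, which counts as level. A turn in the opposite sense is equivalent in the drawing, as one ring is symmetric about the axis, and was not computed.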